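What can be read off the drawing before any number is asked for? The reactant `[CH2:10]=[CH:9][CH2:8][O:5][c:6]1[cH:4][cH:11][cH:1]c(N(C)C)c1` is a benzene ring that bears an allyloxy group on C6 and a dimethylamino group on a ring carbon meta to it. C4 is a ring carbon next to C6 and carries a hydrogen. The dimethylamino group stands opposite C4 across the ring. The allyl chain runs from O5 through C8 and C9 to the methylene end C10. In the product `[CH2:8]=[CH:9][CH2:10][C@@H:4]1[CH:11]=[CH:1]C(N(C)C)=C[C:6]1=[O:5]` the chain hangs on C4 by C10, and O5 is a carbonyl oxygen on C6. So C4-C10 forms and O5-C8 breaks. Within the chain, C8-C9 rises to a double bond and C9-C10 drops to a single bond. The labelled reaction is `CN(C)c1c[c:6]([O:5][CH2:8][CH:9]=[CH2:10])[cH:4][cH:11][cH:1]1>>CN(C)C1=C[C:6](=[O:5])[C@H:4]([CH2:10][CH:9]=[CH2:8])[CH:11]=[CH:1]1`. Six of the labelled atoms make up the ring of the transition state, in a chair shape, and C11-C1 lies outside that ring.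

What would one expect from this alone? The forecaster reasoned that the amino group opposite C4 should push electron density onto that carbon and so ease the attack on C10. It thought that the barrier should nevertheless stay well above that of an easy reaction, because the benzene ring gives up its cyclic conjugation on the way. The forecaster argued that loosening the bond at oxygen should be easier than disturbing the ring's pi system, so that O5-C8 would change before C4-C10. The forecaster judged the dienone to be less stable than the ether, so the transition state was expected to be late. It pictured a single passage over one saddle, which would mean a path in one stage.

Each of these claims needs a number, and a number needs its conventions. For the energies, the level is B3LYP-D3(BJ)/def2-SVP in the gas phase and the energies are given in electronic energy, unless something else is named; a barrier is counted from the minimum at the reactant end of the path. For the bonds, the bond orders are of Wiberg's kind, in the IAO basis and the charges are IAO charges.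

Where do the two bonds at the ends of the chain stand on the way up, and what has that cost? In the calculation, at 23% of the stretch of the path in which the bonds change the electronic energy at B3LYP-D3(BJ)/def2-SVP in the gas phase is 23.3 kcal/mol above the minimum at the reactant end of the path, with C4-C10 at 2.46 Å (bond order 0.11), O5-C8 at 1.72 Å (0.71).

How high is the top? The path's own summit corresponds to a barrier of 32.5 kcal/mol in electronic energy above the minimum at the reactant end of the path at B3LYP-D3(BJ)/def2-SVP in the gas phase. A second functional on the same geometries yields a barrier of 38.1 kcal/mol in electronic energy above the minimum at the reactant end of the path at ωB97M-V/def2-TZVP//B3LYP-D3(BJ)/def2-SVP in the gas phase. On the height, then: the blind forecast of 31.0 kcal/mol for the barrier in electronic energy above the minimum at the reactant end of the path at B3LYP-D3(BJ)/def2-SVP in the gas phase was 1.5 kcal/mol too low, which counts as a hit.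

Where along the stretch does that summit lie? The optimised path shows that the transition state comes at 52% of the stretch of the path in which the bonds change. The blind forecast that the transition state would be late does not hold: judged by how far the bond changes have come, the transition state is central.

What remains of the ether bond beyond the summit, and how close has C10 come to C4? On the product side, at 76% of the stretch of the path in which the bonds change the electronic energy at B3LYP-D3(BJ)/def2-SVP in the gas phase is 26.4 kcal/mol above the minimum at the reactant end of the path, with C4-C10 at 1.92 Å (bond order 0.68), O5-C8 at 2.29 Å (0.12).

Which of the two bonds moves ahead of the other? Two markers speak to this: O5-C8 reaches half of its change at 41% of the stretch of the path in which the bonds change, and C4-C10 reaches half of its change at 60% of that stretch. As to the sequence, the blind forecast that O5-C8 would change before C4-C10 along the path has the numbers leaning in its favour: they put O5-C8 ahead, though not by enough on every measure for a firm call.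

Is there any second event hidden in the profile? Regarding its shape, the forecast that the path would run in one stage holds: the path runs in one stage.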